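Start with what the drawing puts on each reacting atom: `C1CC1[N+:9](=[CH2:7])[O-:6].CCOC[C:5]#[CH:2]>>CCOC[C:5]1=[CH:2][CH2:7][N:9](C2CC2)[O:6]1`. Partner A is `[CH2:7]=[N+:9]([O-:6])C1CC1`, which bears O6, C7 and N9, and partner B is `[CH:2]#[C:5]COCC`, which bears C2 and C5. On partner A, C7 is a plain methylene end with two hydrogens, N9 carries the cyclopropyl group, and O6 sits on N9 with the formal negative charge. On partner B, C2 is the terminal alkyne carbon with its one hydrogen. C5 carries the ethoxymethyl group, and the ether oxygen of that group stands one carbon away from C5.

As drawn, from left to right, this step is a 1,3-dipolar cycloaddition of a nitrone to an alkyne.

Two bonds form, C7-C2 and O6-C5. On the drawing, C7-N9 drops to a single bond and C2-C5 drops to a double bond. The product carries a five-membered ring made of O6, C5, C2, C7 and N9.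

From these structures the forecaster expected C7-C2 to run ahead of O6-C5 at the transition state. It reasoned that both partners would have their largest frontier coefficients at C7 and C2. It argued that carbon-carbon bonds would form at longer distances relative to their final length. The forecaster pictured the forming carbon-oxygen distance somewhat longer than the forming carbon-carbon distance. The forecaster assumed that bending the linear triple bond toward the ring would cost the alkyne extra distortion. It judged that the cyclopropyl group would give little electronic help with an essentially neutral alkyne. The forecaster concluded that the barrier would carry that distortion cost.

Now to the transition state, the point a chemist cannot isolate and has to take from the calculation. There the reacting atoms form a ring of five atoms, with C7-C2 at 2.12 Å and O6-C5 at 2.19 Å at the transition state. The forecast of 2.20 Å for C7-C2 is 0.08 Å longer than the calculated value and counts as a hit. The forecast of 2.32 Å for O6-C5 is 0.13 Å longer than the calculated value and counts as a hit. For scale, the finished ring has C7-C2 at 1.51 Å at the product end of the path and O6-C5 at 1.37 Å.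

Distances tell one part of the story, and bond orders tell the next. By bond order is meant the Wiberg bond order in the IAO basis, by charge the IAO charge, at B3LYP-D3(BJ)/def2-SVP. The bond order of C7-C2 at the transition state, 0.38, is larger than that of O6-C5, 0.27. Around the closing ring, the calculation has a bond order of 1.37 for C7-N9 at the transition state, a bond order of 2.48 for C2-C5 and a bond order of 1.23 for N9-O6.

How far has each new bond come? C7-C2 has covered 37% of the way to its product bond order, and O6-C5 has covered 26% of the way to its product bond order. The pair shows a synchronicity of 0.81 at the transition state. On the sequence of the two bonds, the blind forecast that C7-C2 would be further along than O6-C5 at the transition state has the numbers leaning its way: they put C7-C2 ahead, though not by enough on every measure for a firm call. The path runs in one stage. Where does that put the saddle point on the way from the two molecules to the ring? The two forming bonds have made 31% of their change in bond order on average at the transition state, and the saddle point is early.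

Which partner hands electrons to which? The orbitals give this answer: the gap from the HOMO of partner A to the LUMO of partner B at B3LYP-D3(BJ)/def2-SVP, 6.7 eV, and the gap from the HOMO of partner B to the LUMO of partner A at B3LYP-D3(BJ)/def2-SVP, 6.6 eV, are about the same.

That leaves the figure a chemist wants for planning, the height of the climb. Unless the sentence names something else, read every energy as electronic energy at ωB97M-V/def2-TZVP on geometries from B3LYP-D3(BJ)/def2-SVP in the gas phase and every barrier as measured from the separated molecules. The calculation arrives at a barrier that comes to 11.6 kcal/mol above the separated molecules, in electronic energy at ωB97M-V/def2-TZVP//B3LYP-D3(BJ)/def2-SVP in the gas phase. The blind forecast of 17.0 kcal/mol for the barrier in electronic energy above the separated molecules at ωB97M-V/def2-TZVP//B3LYP-D3(BJ)/def2-SVP in the gas phase lies 5.4 kcal/mol over the calculated value.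

Last comes the place where the step ends, with a -53.0 kcal/mol reaction energy between the separate, relaxed molecules of the two sides, in electronic energy at ωB97M-V/def2-TZVP//B3LYP-D3(BJ)/def2-SVP in the gas phase.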